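Two bonds to settle, in `CCN(CC)c1ccc(/C=N/Nc2nonc2N)[c:2]([O-:5])c1.C[CH2:1][Br:7]>>CCN(CC)c1ccc(/C=N/Nc2nonc2N)[c:2]([O:5][CH2:1]C)c1.[Br-:7]`: O5-C1 forms and C1-Br7 breaks. I read the partners one at a time. The substrate `CCN(CC)c1ccc(/C=N/Nc2nonc2N)[c:2]([O-:5])c1` has O5 on ring carbon C2, and O5 carries the negative charge. The bromoethane `C[CH2:1][Br:7]` has Br7 on its methylene carbon C1. The substrate also holds a diethylamino group and a five-membered ring with two nitrogens and an oxygen, and I see no drawn bond change in either. In the product `C[CH2:1][O:5][c:2]1cc(N(CC)CC)ccc1/C=N/Nc1nonc1N` O5 is bonded to C1, and Br7 leaves as the bromide ion `[Br-]`.

As drawn, from left to right, this step is a displacement of halide from an alkyl halide by an aryloxide.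

Now my questions. How high is the saddle point? Does its number change with the kind of energy? Does it change with the zero of the count?

I need a convention before any energy: energies are given in electronic energy from OrbMol v2 in the gas phase and a barrier is counted from the separated molecules, unless something else is named. OrbMol v2, a neural network potential taught on ωB97M-V/def2-TZVPD results, gave the structures and energies; only one starting conformer was followed. For this saddle point I write down a barrier of 4.4 kcal/mol, in electronic energy, above the separated molecules. I commit to that as my base number.

Kind of energy next. Turning to free energy, I note a barrier of 17.8 kcal/mol, in free energy (low modes after Grimme, 1 atm), above the separated molecules. Going from electronic energy to free energy (low modes after Grimme, 1 atm) raises the barrier, counted from the separated molecules, by 13.4 kcal/mol.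

One more choice remains inside free energy. For dissolved species, the standard state is the fixed concentration at which each one is counted when its free energy is quoted. With that choice I note a barrier of 15.9 kcal/mol, in free energy (low modes after Grimme, 1 M), above the separated molecules. Going from electronic energy to free energy (low modes after Grimme, 1 M) raises the barrier, counted from the separated molecules, by 11.5 kcal/mol.

Now the zero. What if I count from the two partners held in contact? Back in electronic energy, I write a barrier of 14.7 kcal/mol, in electronic energy, above the complex of the two partners. Counted from the complex of the two partners the barrier in electronic energy is 10.3 kcal/mol higher than counted from the separated molecules. I close with free energy once more, and I record a barrier of 15.9 kcal/mol, in free energy (low modes after Grimme, 1 atm), above the complex of the two partners.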